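Notes to self, one step: `O=S1(c2c(cc(c(S(N)(=O)=O)c2)Cl)N(CN1C)[C:3]([O:1][C:7](C)(C)[CH3:5])=[O:2])=O>>NS(=O)(c1c(Cl)cc2c(c1)S(N(CN2[C:3]([OH:2])=[O:1])C)(=O)=O)=O.[CH2:5]=[C:7](C)C`. On the left, C3 is a carbonyl carbon: O2 is its double-bonded oxygen, O1 its single-bonded oxygen, and its third neighbour is a ring nitrogen. O1 is joined to C7, which carries two methyl groups and also C5, a third methyl carbon. H5 is one of the hydrogens on C5.

Read left to right, the step is a loss of isobutene from a tert-butyl carbamate.

Bond bookkeeping from the drawing: O2-H5 forms, while O1-C7 breaks and C5-H5 breaks. That is one bond made and two lost. C3-O2 turns into a single bond, C3-O1 becomes double, and C7-C5 turns into a double bond.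

Open questions. How long are the three bonds at the transition state? Where does H5 sit between C5 and O2? How far has each of the six bonds changed there? How high does the barrier lie, and where do the products lie?

Lengths: the optimised structure has lengths of 1.45 Å for O2-H5 and 2.28 Å for O1-C7 and 1.24 Å for C5-H5 in the transition state. For scale, set beside these O1-C7 at 1.47 Å at the path's start, C5-H5 at 1.09 Å at the start of the path and O2-H5 at 0.98 Å at the end of the path.

Now the bond orders. A note for later: bond orders are Wiberg values, by GFN2-xTB. The three bonds drawn as forming or breaking carry O2-H5 with a bond order of 0.25 in the transition structure, O1-C7 with a bond order of 0.14 and C5-H5 with a bond order of 0.56. The three bonds between heavy atoms whose drawn multiplicity differs across the arrow show C3-O2 with a bond order of 1.38, C3-O1 with a bond order of 1.49 and C7-C5 with a bond order of 1.36.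

That leaves the energies.

Behind geometries and energies stands the neural network potential OrbMol v2. The potential was trained to match ωB97M-V with def2-TZVPD. Every electronic energy carries a correction from a small network taught on like steps at the potential's target DFT level.

Conventions for these notes: values are gas-phase free energy (1 atm, 298 K, low modes treated after Grimme), counted from the starting minimum.

How high is the climb? In the calculation this step faces a barrier that comes to 34.0 kcal/mol. On the product side there is an 8.4 kcal/mol reaction energy from start to end of the path, the products staying together as one complex. A single starting conformer underlies the barrier. Thermal terms stem from the uncorrected potential.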